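In `Cc1c[cH:3][n:7](C)n1` the reacting atoms C3 and N7 are neighbours in the ring of the molecule. C3 carries the hydrogen H3 and is bonded on its other side to a ring carbon that also bears a hydrogen. N7 carries a methyl group and is bonded on its other side to the second ring nitrogen, which in turn is joined to the ring carbon that bears the other methyl group. In the product `CC1=N[NH+:7](C)[C-:3]=C1` the former H3 sits on N7. The bond C3-H3 breaks and the bond N7-H3 forms, a shift of hydrogen between adjacent atoms. As drawn, N7 then bears a positive formal charge and C3 a negative formal charge; the molecule as a whole stays neutral. At the saddle point the reacting atoms H3, C3 and N7 form a ring of three atoms. The saddle point and the minima on both sides of it were optimised at B3LYP-D3(BJ)/def2-SVP in the gas phase, and the other levels are single points on those geometries.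

How high is the climb for this hydrogen shift, and how much does the number move when the level is changed? On the convention, energies are given in electronic energy at B3LYP-D3(BJ)/def2-SVP in the gas phase, unless something else is named, and a barrier is counted from the minimum at the reactant end of the path. For the level of the geometries, the calculation gives a barrier of 88.8 kcal/mol in electronic energy above the minimum at the reactant end of the path at B3LYP-D3(BJ)/def2-SVP in the gas phase. The same structures then yield a barrier of 86.3 kcal/mol in electronic energy above the minimum at the reactant end of the path at M06-2X/def2-TZVP//B3LYP-D3(BJ)/def2-SVP in the gas phase. The third level yields a barrier of 85.1 kcal/mol in electronic energy above the minimum at the reactant end of the path at ωB97M-V/def2-TZVP//B3LYP-D3(BJ)/def2-SVP in the gas phase.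

What does the product with its separated charges cost against the starting ring? At the level of the geometries the calculation gives a reaction energy of 73.2 kcal/mol in electronic energy between the minima at the two ends of the path at B3LYP-D3(BJ)/def2-SVP in the gas phase. Next comes a reaction energy of 69.3 kcal/mol in electronic energy between the minima at the two ends of the path at M06-2X/def2-TZVP//B3LYP-D3(BJ)/def2-SVP in the gas phase. The third level gives a reaction energy of 67.4 kcal/mol in electronic energy between the minima at the two ends of the path at ωB97M-V/def2-TZVP//B3LYP-D3(BJ)/def2-SVP in the gas phase.

The shifts of the barrier against the level of the geometries come in the same order. According to the calculation, going from B3LYP-D3(BJ)/def2-SVP to M06-2X/def2-TZVP//B3LYP-D3(BJ)/def2-SVP, in electronic energy in the gas phase, lowers the barrier, counted from the minimum at the reactant end of the path, by 2.5 kcal/mol. Likewise, going from B3LYP-D3(BJ)/def2-SVP to ωB97M-V/def2-TZVP//B3LYP-D3(BJ)/def2-SVP, in electronic energy in the gas phase, lowers the barrier, counted from the minimum at the reactant end of the path, by 3.7 kcal/mol.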